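To the forecaster only the structures, the bonds that change, the level and the medium were in view, with no number of the calculation. The reaction as drawn is `c1coc([C:7](=[CH2:1])/[CH:2]=[CH:8]\[CH:4]=[CH:11]/[CH3:3])c1>>c1coc(/[C:7]([CH3:1])=[CH:2]/[CH:8]=[CH:4]\[CH:11]=[CH2:3])c1`. In the reactant a furan ring stands on C7, and C7 carries the terminal methylene carbon C1 through a double bond. From C7 the chain runs through C2, C8, C4 and C11 to the methyl carbon C3, which bears H3. Counted from C3 to C1, the chain holds seven carbon atoms. In the product the furan ring still stands on C7, but C1 is now a methyl carbon bearing the former H3 and C3 is a terminal methylene carbon. H3 thus changes its carbon: H3-C3 breaks and H3-C1 forms. Along the chain, C7-C1, C8-C2 and C11-C4 each drop to a single bond, while C2-C7, C4-C8 and C3-C11 each rise to a double bond. As drawn, from left to right, this step is a [1,7]-sigmatropic hydrogen shift.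

The forecaster pictured the chain curling into a helical shape that would bring C1 near C3, with H3 bridging them. It reasoned that this shape and a partial loss of conjugation in the twisted transition state would be what the barrier had to pay for. The forecaster judged both sides to be extended conjugated trienes and expected a step close to thermoneutral. From a pericyclic step of that kind one would expect a central transition state, with H3 slightly closer to the carbon it would leave than to the one it would join. The two partial bonds should both be clearly stretched past a normal carbon-hydrogen length, and the forecaster expected H3-C1 to be the longer of the pair.

The calculation locates a saddle point with a single imaginary frequency of 1443i cm-1. Between reactant and product, the path runs in one stage. H3-C1 makes up 51% of the stretching of the two forming and breaking bonds in the imaginary mode, and H3-C3 makes up 49% of the stretching of the two forming and breaking bonds in the imaginary mode. How long are the two bonds to H3 on the way across? On the side of C3 the optimised structures have H3-C3 at 1.11 Å at the reactant end of the path and H3-C3 at 1.36 Å at the transition state. The forecast of 1.42 Å for H3-C3 came out 0.06 Å too long, which counts as a hit. On the receiving side they have H3-C1 at 1.11 Å at the product end of the path and H3-C1 at 1.37 Å at the transition state. The forecast of 1.50 Å for H3-C1 came out 0.13 Å too long. Side by side, H3-C1 at the transition state, 1.37 Å, and H3-C3, 1.36 Å, are about the same.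

Bond orders are Wiberg bond orders in the IAO basis and charges are IAO charges, at B3LYP-D3(BJ)/def2-SVP. The two bonds to H3 come to a bond order of 0.45 for H3-C1 at the transition state and a bond order of 0.46 for H3-C3. The chain has a bond order of 1.32 for C7-C1, a bond order of 1.47 for C8-C2 and a bond order of 1.48 for C11-C4. Its other three bonds have a bond order of 1.34 for C2-C7, a bond order of 1.37 for C4-C8 and a bond order of 1.34 for C3-C11. How far have the two bonds to H3 come? H3-C1 stands at 48% of its change in bond order, and H3-C3 stands at 51% of its change in bond order. On average the two forming and breaking bonds stand at 50% of their change in bond order. The blind forecast that the transition state would be central holds: the transition state is central. At the transition state, H3-C3 and H3-C1 are about equally far along.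

The three atoms of the transfer also carry charges. The calculation has H3 with a charge of 0.14 e at the reactant end of the path and H3 with a charge of 0.16 e at the transition state. The carbon that H3 departs from shows C3 with a charge of -0.39 e at the reactant end of the path and C3 with a charge of -0.33 e at the transition state. The carbon at the other end of the chain shows C1 with a charge of -0.29 e at the reactant end of the path and C1 with a charge of -0.33 e at the transition state.

What remains is the energy of the step. Energies are given in free energy (harmonic, 1 M) at ωB97M-V/def2-TZVP//B3LYP-D3(BJ)/def2-SVP in the gas phase, unless something else is named, and a barrier is counted from the reactant at its lowest located minimum. For the whole step the calculation has a reaction energy of -3.6 kcal/mol in free energy (harmonic, 1 M) between the separate, relaxed molecules of the two sides at ωB97M-V/def2-TZVP//B3LYP-D3(BJ)/def2-SVP in the gas phase. Going from the gas phase to the SMD (solvation model based on density) continuum model of acetonitrile at B3LYP-D3(BJ)/def2-SVP, in electronic energy, moves the barrier, counted from the reactant at its lowest located minimum, by 0.2 kcal/mol, which counts as about the same. Going from the gas phase to the SMD (solvation model based on density) continuum model of toluene at B3LYP-D3(BJ)/def2-SVP, in electronic energy, moves the barrier, counted from the reactant at its lowest located minimum, by 0.1 kcal/mol, which counts as about the same. How high is the passage itself? With the saddle point and the minima on both sides kept as optimised at B3LYP-D3(BJ)/def2-SVP, the barrier in free energy (harmonic, 1 M) above the reactant at its lowest located minimum in the gas phase comes to 17.5 kcal/mol at B3LYP-D3(BJ)/def2-SVP, 19.0 kcal/mol at B3LYP-D3(BJ)/6-31G(d), 19.8 kcal/mol at B3LYP-D3(BJ)/def2-TZVP, 22.9 kcal/mol at ωB97X-D/def2-TZVP and 25.2 kcal/mol at ωB97M-V/def2-TZVP. The blind forecast of 23.0 kcal/mol for the barrier in free energy (harmonic, 1 M) above the reactant at its lowest located minimum at ωB97M-V/def2-TZVP//B3LYP-D3(BJ)/def2-SVP in the gas phase came out 2.2 kcal/mol too low.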